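In `N#Cc1ccc([C:1]2=[C:6](C(F)(F)F)[CH2:9][N:8]=[N:7][CH2:2]2)cc1>>N#Cc1ccc([C:1]([C:6](C(F)(F)F)=[CH2:9])=[CH2:2])cc1.[N:8]#[N:7]` the molecule on the left carries a trifluoromethyl group on C6 and a phenyl ring on C1, and that phenyl ring has a cyano group at its para position. As drawn, from left to right, this step is a retro-Diels-Alder loss of dinitrogen from a 3,6-dihydropyridazine to a diene.

The reactant `N#Cc1ccc([C:1]2=[C:6](C(F)(F)F)[CH2:9][N:8]=[N:7][CH2:2]2)cc1` is built around a six-membered ring of four carbons and two nitrogens. Going round the ring one meets C1, C6, C9, N8, N7 and C2, and C2 is joined back to C1. The two nitrogens sit side by side, and N7-N8 is drawn as a double bond. The ring holds a second double bond, C1-C6, between the two carbons that carry the substituents. Neither C1 nor C6 bears a hydrogen. C9 and C2 are methylene carbons, and each links a carbon of that double bond to a nitrogen: C9 joins C6 to N8, and C2 joins C1 to N7.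

Every bond of this ring changes in the step: two break, and four change their bond order. The two that break are both carbon-nitrogen bonds, C9-N8 and C2-N7. With both lost, the ring is open and the two nitrogens stand as a molecule of their own, `[N:8]#[N:7]`, in which N7-N8 is a triple bond. The carbons form the diene `[CH2:2]=[C:1]([C:6](=[CH2:9])C(F)(F)F)c1ccc(C#N)cc1`, an open chain of four: C9-C6 rises to a double bond, C1-C2 rises to a double bond, and C6-C1 drops to a single bond. C2 and C9 are now terminal methylene carbons. The phenyl ring, the cyano group and the trifluoromethyl group are the same on both sides of the arrow. One molecule stands on the left, and two stand on the right.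

Both barriers count from the reactant at its lowest located minimum, at B3LYP-D3(BJ)/def2-SVP, with geometries and harmonic frequencies of that level, as an ideal gas at 298.15 K and 1 atm; in this class one molecule passes through the saddle point. The Gibbs free energy of activation is the electronic barrier plus the changes in zero-point energy and thermal enthalpy, plus the entropy term, which is minus the temperature times the change in entropy. 10.3 kcal/mol in electronic energy, 8.2 kcal/mol in free energy: a correction of -2.1 kcal/mol. By itself the entropy term is -0.4 kcal/mol: on one molecule's way to the saddle point, translation and nearly all rotation stay as they were. In the 337 reactions counted for this class the median correction is -1.9 kcal/mol, four in five from -2.3 kcal/mol to -1.3 kcal/mol; here it lies inside that range. What to try on a further reaction of the class: take off 1.9 kcal/mol, allow a margin of 0.6 kcal/mol; at least four cases in five stayed inside that. Here: 10.3 kcal/mol less 1.9 kcal/mol leaves 8.4 kcal/mol, against 8.2 kcal/mol computed: 0.2 kcal/mol apart, inside the margin.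

How often such an estimate holds was counted on some computed cases of the class; for further cases it may hold less often.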